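Take the bonds on this drawing, `C/[CH:1]=[CH:3]\N.[H]/N=[C:6](\N)[N:8](C)C>>[H]/N=[C:6](\N)[CH:3](N)[CH:1](C)[N:8](C)C`: C6-C3 and N8-C1 have to be made, and N8-C6 has to be broken. In this step, as in every member of its class, a carbon-carbon bond forms, a carbon-nitrogen bond forms, a carbon-nitrogen bond breaks and a carbon-carbon double bond becomes a single bond; the members are steps that start from two molecules, all from a public data set and recomputed here. In the steps of one class the same bonds change and the same ones share an atom; the members have at most 10 non-hydrogen atoms.

One partner is a small enamine, a three-carbon chain whose double bond joins C1 and C3. C1 carries the methyl group and one hydrogen. C3 carries a primary amino group and one hydrogen, and as drawn that amino group stands cis to the methyl group across the double bond. The other partner is a dimethylguanidine. Its central carbon, C6, is bonded to three nitrogens: an imine nitrogen with one hydrogen, a primary amino nitrogen, and N8. N8 is the tertiary nitrogen, with two methyl groups of its own. Both molecules are drawn without formal charges.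

The step takes the dimethylamino group off C6 and puts it on C1, and C3 takes its place on C6. C3-C1 drops to a single bond. At the saddle point the reacting atoms C6, C3, C1 and N8 form a ring of four atoms. In the product, C6 is an amidine carbon attached to C3. C3 is now a saturated carbon bearing the amino group, one hydrogen, C6 and C1. C1 is now a saturated carbon bearing the methyl group, one hydrogen, C3 and N8. C3 and C1 each bear four different groups, and the drawing gives no configuration at either.

Both barriers are electronic energies in the gas phase, counted from the separated molecules, on geometries from B3LYP-D3(BJ)/def2-SVP. 61.5 kcal/mol at M06-2X/def2-TZVP, 60.6 kcal/mol at ωB97M-V/def2-TZVP: this step's barrier moves by -0.9 kcal/mol between the two. The 217 steps of its class computed alike show -0.9 kcal/mol in the median for that change, eight of ten between -2.0 kcal/mol and +0.2 kcal/mol: this step lies inside that span. The class moves by -0.9 kcal/mol in the median, by less than its allowance; on a single step the median may help or not; what carries over to a next step computed alike is the barrier at M06-2X/def2-TZVP plus the class's median, with an allowance of 1.1 kcal/mol, as an estimate of the barrier at ωB97M-V/def2-TZVP: the sum lay that near in eight of ten or more of the steps counted. Taken as it is, this step's barrier at M06-2X/def2-TZVP misses the one at ωB97M-V/def2-TZVP by 0.9 kcal/mol; the class's median added gives a sum of 60.6 kcal/mol, 0.0 kcal/mol away: within the allowance. This step is itself among the 217 steps counted.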